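What happens to the atoms of the four-membered ring in `N#CC[C@H:5]1[CH2:8][C:6](=O)[O:4]1>>N#CC[CH:5]=[CH2:8].O=[C:6]=[O:4]`, and how high is the barrier of this step? The step drawn here, read from left to right, is a loss of carbon dioxide from a beta-lactone ([2+2] cycloreversion to an alkene).

Two bonds have to break, C8-C6 and C5-O4. Two further bonds have to be made into double bonds: C8-C5 rises to a double bond, and O4-C6 rises to a double bond. Between atoms that stand apart in the reactant, nothing new is joined.

The reactant is one molecule, with a ring of one oxygen and three carbons. The ring runs from O4 to C5, from C5 to C8, from C8 to C6 and from C6 back to O4. C6 is the carbonyl carbon of the lactone: besides O4 and C8 it bears an unlabelled oxygen, doubly bonded and outside the ring, and that oxygen stays on C6 through the step. C8 is a ring methylene, with two hydrogens and no other substituent. C5, the one stereocentre as drawn, bears one hydrogen and a cyanomethyl group, a methylene carrying the cyano group. The cyano group is thus attached one carbon away from the ring, and the bonds of the cyanomethyl group are the same on both sides of the arrow. O4 carries nothing beyond its two ring bonds.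

Two molecules stand on the right of the arrow. One is an alkene, whose new double bond joins C5, still bearing its hydrogen and the cyanomethyl group, to C8, now a terminal methylene. The other is carbon dioxide, in which C6 holds O4 and the former carbonyl oxygen by two double bonds.

The geometries come from B3LYP-D3(BJ)/def2-SVP; the barriers, electronic energies in the gas phase, count from the reactant at its lowest located minimum. -0.5 kcal/mol: by so much this step's barrier moves from B3LYP/def2-SVP, 41.2 kcal/mol, to B3LYP-D3(BJ)/def2-SVP, 40.7 kcal/mol. Eight of ten of the 166 steps of its class computed alike show a move between -1.3 kcal/mol and -0.5 kcal/mol, with a median of -0.8 kcal/mol: this step lies at the upper edge of that span. A next step of this class computed alike: its barrier at B3LYP/def2-SVP plus the class's median, give or take 0.5 kcal/mol, is what to expect at B3LYP-D3(BJ)/def2-SVP: it held in eight of ten or more of these steps. For this step too the sum came within the allowance: 40.4 kcal/mol, 0.3 kcal/mol from its barrier at B3LYP-D3(BJ)/def2-SVP.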